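The question is what happens, bond by bond, in the step `[cH:11]1[cH:6][cH:4][n:5][n:3][cH:1]1.CO/[CH:7]=[CH:9]/[N+](=O)[O-]>>CO[C@H:7]1[C@@H:4]2[CH:6]=[CH:11][C@@H:1]([N:3]=[N:5]2)[C@@H:9]1[N+](=O)[O-]`, and how high its barrier is. Partner A is `[cH:11]1[cH:6][cH:4][n:5][n:3][cH:1]1`, which bears C1, N3, C4, N5, C6 and C11, and partner B is `CO/[CH:7]=[CH:9]/[N+](=O)[O-]`, which bears C7 and C9. Partner A is a six-membered ring with two adjacent nitrogens. C1 sits next to N3 and C4 next to N5, and each of these two carbons carries one hydrogen. C6 and C11 lie between them on the far side of the ring. In partner B, C7 bears the methoxy group and C9 bears the nitro group, so each end of the alkene has a different substituent. The step drawn here, read from left to right, is a Diels-Alder reaction of an azine with an alkene. Two bonds form, C4-C7 and C1-C9, so C7 and C9 bridge the ring across C1 and C4. C7-C9 drops to a single bond. In the drawn product, N5-N3 and C11-C6 are the double bonds of the ring. To follow these changes, the bond orders are of Wiberg's kind, in the IAO basis and the charges are IAO charges, at B3LYP-D3(BJ)/def2-SVP.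

The forecaster reasoned that the methoxy and nitro groups would polarise the alkene strongly. The forecaster reasoned that C9 would be reluctant to bond early. It expected C4-C7 to be further along than C1-C9 at the transition state, with C1-C9 the clearly longer distance. The forecaster judged that disrupting the six-membered ring would cost a lot of energy.

How long are the forming bonds at the transition state? The optimised structure has C4-C7 at 2.15 Å and C1-C9 at 1.98 Å at the transition state. The forecast of 2.10 Å for C4-C7 is 0.05 Å shorter than the calculated value and counts as a hit. For C1-C9, the forecast of 2.55 Å for C1-C9 is 0.57 Å longer than the calculated value.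

How far has each bond come? The saddle point has a C4-C7 bond order of 0.40 and a C1-C9 bond order of 0.51. C4-C7 has made 43% of its change in bond order, and C1-C9 has made 53% of its change in bond order. On the sequence of the two bonds, the blind forecast that C4-C7 would be further along than C1-C9 at the transition state has the numbers leaning against it: they put C1-C9 ahead, though not by enough on every measure for a firm call.

What of the remaining bonds? Inside the ring stand an N5-N3 bond order of 1.67 at the transition state and a C11-C6 bond order of 1.63. Beside the nitrogens stand a C4-N5 bond order of 1.20 and an N3-C1 bond order of 1.16. Beside C6 and C11 stand a C6-C4 bond order of 1.22 and a C11-C1 bond order of 1.18. The former alkene bond shows a C7-C9 bond order of 1.24.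

Where on the path does this point lie? The two forming bonds have made 48% of their change in bond order on average, and the transition state is central. The path runs in one stage.

Which partner supplies electrons? Partner B has given up 0.04 e of charge at the transition state, and partner A has taken up 0.04 e of charge at the transition state. The frontier orbitals point to the opposite direction of flow: the gap from the HOMO of partner B to the LUMO of partner A at B3LYP-D3(BJ)/def2-SVP, 6.0 eV, is larger than the gap from the HOMO of partner A to the LUMO of partner B at B3LYP-D3(BJ)/def2-SVP, 4.2 eV.

Last comes the energy. Barriers are counted from the complex of the two partners; unless something else is named they are given in enthalpy, in the gas phase, at ωB97M-V/def2-TZVP//B3LYP-D3(BJ)/def2-SVP. The calculation gives a 37.3 kcal/mol barrier in enthalpy above the complex of the two partners at ωB97M-V/def2-TZVP//B3LYP-D3(BJ)/def2-SVP in the gas phase. The blind forecast of 27.0 kcal/mol for the barrier in enthalpy above the complex of the two partners at ωB97M-V/def2-TZVP//B3LYP-D3(BJ)/def2-SVP in the gas phase lies 10.3 kcal/mol under the calculated value. The step closes with a 4.0 kcal/mol reaction energy in enthalpy between the minima at the two ends of the path at ωB97M-V/def2-TZVP//B3LYP-D3(BJ)/def2-SVP in the gas phase.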